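`C1CC1[C:1]([CH:4]=[CH2:8])=[O:7].C1[CH:2]=[CH:9]1`

Student: When the vinyl ketone meets cyclopropene, what happens to the bonds along the way, and where does the top of the hill lie?

Tutor: Begin with the ring of six reacting atoms: C1, C4, C8, C2, C9 and O7. Four of them belong to `C1CC1[C:1]([CH:4]=[CH2:8])=[O:7]`. There O7 is doubly bonded to C1, C1 is singly bonded to C4, and C4 is doubly bonded to the terminal methylene carbon C8. C1 also carries a cyclopropyl group, which takes no part in the bond changes. The remaining two atoms, C2 and C9, are the doubly bonded carbons of `C1[CH:2]=[CH:9]1`, a ring of three carbons.

Now read the product, `C1CC1[C:1]1=[CH:4][CH2:8][C@@H:2]2C[C@@H:9]2[O:7]1`. C8-C2 is a new bond and O7-C9 is a new bond, so the chain of four atoms is tied to the two alkene carbons at each of its ends, and the six atoms close into a ring. Inside that ring the drawn orders shift. C8-C4 drops to a single bond, C1-O7 drops to a single bond, and C2-C9 drops to a single bond, while C4-C1 rises to a double bond. The three-membered ring of the second partner stays intact and ends up fused to the new oxygen-containing ring along C2-C9. The computed arrangement of the partners is the exo one.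

That leaves three things open. Where on the path does the transition state lie? Do the bond changes come in one stage or in several? And how high is the climb?

Two conventions are needed for what comes next. For the bonds, bond orders are Wiberg bond orders in the IAO basis and charges are IAO charges. For the heights, energies are given in electronic energy at B3LYP-D3(BJ)/def2-SVP in the gas phase, unless something else is named, and a barrier is counted from the complex of the two partners.

Walk from the reactant end toward the summit and keep your eye on the two gaps that have to close, one between carbon and carbon, the other between oxygen and carbon. In the calculation, at 38% of the stretch of the path in which the bonds change the electronic energy at B3LYP-D3(BJ)/def2-SVP in the gas phase is 14.2 kcal/mol above the complex of the two partners, with C8-C2 at 2.14 Å (bond order 0.36), O7-C9 at 2.23 Å (0.22). This point is the summit itself: the transition state comes at 38% of the stretch of the path in which the bonds change. As for its character, judged by how far the bond changes have come, the transition state is early.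

How far along does each of the new bonds reach the midpoint of its own change? For the carbon-carbon contact, C8-C2 reaches half of its change at 46% of the stretch of the path in which the bonds change. For the oxygen-carbon contact, O7-C9 reaches half of its change at 58% of that stretch. On the question of stages, along the path the bonds change in one stage.

Next, the height. The path's own summit corresponds to a 14.2 kcal/mol barrier in electronic energy above the complex of the two partners at B3LYP-D3(BJ)/def2-SVP in the gas phase. A second energy evaluation on the same geometries yields a 19.6 kcal/mol barrier in electronic energy above the complex of the two partners at ωB97M-V/def2-TZVP//B3LYP-D3(BJ)/def2-SVP in the gas phase.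

Finally, go on to the product end and look again at the same two contacts, now as ring bonds of the bicyclic ether, and at where the energy stands relative to the starting complex. Close to the end of the stretch, at 98% of the stretch of the path in which the bonds change the electronic energy at B3LYP-D3(BJ)/def2-SVP in the gas phase is 33.8 kcal/mol below the complex of the two partners, with C8-C2 at 1.55 Å (bond order 0.97), O7-C9 at 1.57 Å (0.87).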